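Start with what is drawn. The two molecules are `[CH2:6]=[N+:7]=[N-:2]` and `C[C:8]#[C:9]c1cccc(C#N)c1`. The molecule with the two nitrogens has C6 as a methylene end with two hydrogens, N7 in the middle with a formal positive charge, and N2 at the other end with a formal negative charge. The alkyne has C8 and C9 joined by a triple bond. C8 carries a methyl group. C9 carries a phenyl ring, and that ring has a cyano group at the meta position.

Which atom of one molecule meets which atom of the other? Two orientations are possible, and in each of them two new bonds form. Path 1 is drawn as `[CH2:6]=[N+:7]=[N-:2].C[C:8]#[C:9]c1cccc(C#N)c1>>C[C:8]1=[C:9](c2cccc(C#N)c2)[N:2]=[N:7][CH2:6]1`: C6-C8 forms and N2-C9 forms. Path 2 is drawn as `[CH2:6]=[N+:7]=[N-:2].C[C:8]#[C:9]c1cccc(C#N)c1>>C[C:8]1=[C:9](c2cccc(C#N)c2)[CH2:6][N:7]=[N:2]1`: C6-C9 forms and N2-C8 forms. Each path closes a five-membered ring of C6, N7, N2, C8 and C9. In both products C6-N7 drops to a single bond, and C8-C9 is drawn as a double bond. In the product of path 1 the aryl-bearing C9 is bonded to N2 and the methyl-bearing C8 to C6. In the product of path 2 these neighbours are swapped.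

Which orientation should meet the lower barrier? From the structures one would expect C6 to be the nucleophilic terminus. The forecaster reasoned that the decisive question would be which alkyne carbon best accepts C6. The forecaster argued that the empty orbital of the alkyne would have its larger lobe on C8 away from the ring. The forecaster thought that the cyano group would strengthen this polarisation. It reasoned that charge building on C9 would spread into the cyanophenyl ring once C6 attached to C8. The forecaster argued that path 2 would leave that charge on a carbon whose only neighbour is a methyl. The forecaster expected that path 1 would have the lower barrier.

Unless something else is named, an energy here is an electronic energy at ωB97M-V/def2-TZVP on geometries from B3LYP-D3(BJ)/def2-SVP in the gas phase and a barrier is counted from the separated molecules. As to the barriers, the blind forecast that path 1 would have the lower barrier does not hold: the barrier in electronic energy above the separated molecules at ωB97M-V/def2-TZVP//B3LYP-D3(BJ)/def2-SVP in the gas phase on path 1, 18.3 kcal/mol, and that on path 2, 18.5 kcal/mol, are about the same.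

What do the two transition states look like? In each, the reacting atoms form a ring of five atoms. That ring holds C6, N7 and N2 from one molecule and C8 and C9 from the other. By bond order is meant the Wiberg bond order in the IAO basis, by charge the IAO charge, at B3LYP-D3(BJ)/def2-SVP. The optimised structures show lengths of 2.16 Å for C6-C8 and 2.48 Å for N2-C9 at the transition state of path 1, and lengths of 2.25 Å for C6-C9 and 2.30 Å for N2-C8 at the transition state of path 2.

How far has each path come at this point? The transition state is early in both paths. Between the two forming bonds, at the transition state of path 1, N2-C9 is less advanced than C6-C8.

Now the two barriers side by side. The barrier in electronic energy above the separated molecules at ωB97M-V/def2-TZVP//B3LYP-D3(BJ)/def2-SVP in the gas phase of path 2 and that of path 1 lie 0.2 kcal/mol apart, which counts as about the same. Path 1 and path 2 lie too close to name a winner.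

Does the charge on the reacting carbons set the two structures apart? At the methylene carbon, the charge on C6 at the transition state of path 1, -0.29 e, and that at the transition state of path 2, -0.28 e, are about the same. The alkyne carbons show -0.04 e on C8 at the transition state of path 1 and -0.10 e on C9. The other route's pair shows -0.04 e on C8 at the transition state of path 2 and -0.10 e on C9.

The two products come next. The reaction energy in electronic energy between the separate, relaxed molecules of the two sides at ωB97M-V/def2-TZVP//B3LYP-D3(BJ)/def2-SVP in the gas phase on path 1, -55.4 kcal/mol, and that on path 2, -55.1 kcal/mol, are about the same.

What of the barriers from the method used for the geometries? The barrier in electronic energy above the separated molecules at B3LYP-D3(BJ)/def2-SVP in the gas phase on path 1, 14.7 kcal/mol, and that on path 2, 15.6 kcal/mol, are about the same.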